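For the reaction `C[Si](C)(C)Oc1cccc(-[c:8]2[n:2][s:7][c:9](=O)[o:1]2)c1>>C[Si](C)(C)Oc1cccc([C:8]#[N+:2][S-:7])c1.O=[C:9]=[O:1]`, how high is the barrier, and what values does it take across the settings computed?

C8 bears the benzene ring, and that ring carries a trimethylsilyloxy group in the meta position to C8. The neighbours of C8 in the heterocycle are N2 and O1. C9 bears a carbonyl oxygen that has no label, and its ring neighbours are S7 and O1. N2 and S7 are bonded to each other, and this closes the ring through C8, N2, S7, C9 and O1. Counted round, the heterocycle of the reactant has five ring atoms: one nitrogen, one sulfur, one oxygen and two carbons.

The right side of the reaction shows two molecules. One is carbon dioxide, built from C9, O1 and the carbonyl oxygen. The other keeps the aryl group on C8 and ends in the chain C8, N2, S7, a nitrile sulfide with a formal plus charge on N2 and a formal minus charge on S7.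

Reading across, two ring bonds must break: C8-O1 breaks and S7-C9 breaks. Cutting these two frees C9 and O1 as a pair, still bonded to each other, and leaves C8, N2 and S7 as a chain. The nitrogen-sulfur bond stays in place as drawn. C9-O1 rises to a double bond, and C9 then holds two double bonds to oxygen. C8-N2 is a ring bond in the reactant and a triple bond as drawn in the product. The bonds of the aryl group and its trimethylsilyloxy substituent stand outside the changes. What remains is the height of the barrier for this step.

Energies are electronic, at B3LYP-D3(BJ)/def2-SVP; the barrier is counted from the minimum at the reactant end of the path; each number in a solvent rests on single points at the gas-phase geometries and is set against the gas phase; 0.5 kcal/mol or less counts as about the same.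

For this loss of carbon dioxide the calculation finds a barrier of 32.4 kcal/mol in the gas phase.

With the conductor-like model, acetonitrile lowers the barrier by 0.7 kcal/mol; toluene lowers it by 0.3 kcal/mol: the second counts as about the same as in the gas phase.

With SMD, acetonitrile lowers the barrier by 1.0 kcal/mol; toluene lowers it by 0.6 kcal/mol.

The conductor-like model and SMD lie within 0.5 kcal/mol of each other in the barrier, for each solvent.

The charges are IAO charges.

The labelled atoms are C8, the ring carbon bearing the aryl group, N2 and S7, the ring nitrogen and sulfur, C9, the carbonyl carbon, and O1, the ring oxygen; at them C8-O1 and S7-C9 break, C9-O1 rises to a double bond, and C8-N2 is drawn as a triple bond in the product.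

At the transition state the labelled atoms bear 0.16 e less charge, signs aside, than at the reactant end of the path.

In every 100 steps computed alike whose labelled atoms bear over 0.10 e less charge, signs aside, at the transition state, acetonitrile in the conductor-like model lowers the barrier in 31, raises it in 34 and leaves it about the same in 35: this step belongs to the 31 with the lower barrier; in SMD acetonitrile lowers this step's barrier. B3LYP-D3(BJ)/def2-SVP puts this step's gas-phase barrier too low: on the same geometries ωB97M-V/def2-TZVP gives 39.8 kcal/mol.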